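`F[C:4]1=[CH:3][C@@H:6](c2ccccc2)[N:5]=[N:7][CH2:2]1`

A fluorine sits on C4 and a phenyl group on C6 of the starting ring, `F[C:4]1=[CH:3][C@@H:6](c2ccccc2)[N:5]=[N:7][CH2:2]1`, and these are the two substituents it carries. The reaction as drawn is `F[C:4]1=[CH:3][C@@H:6](c2ccccc2)[N:5]=[N:7][CH2:2]1>>F[C:4](/[CH:3]=[CH:6]\c1ccccc1)=[CH2:2].[N:5]#[N:7]`. The step drawn here, read from left to right, is a retro-Diels-Alder loss of dinitrogen from a 3,6-dihydropyridazine to a diene.

The reactant is a six-membered ring of four carbons and two nitrogens. Going round it, C2 is a methylene carbon joined to N7 and to C4. C4 carries the fluorine and is double-bonded to C3. C3 carries one hydrogen and is joined to C6. C6 carries one hydrogen and the phenyl group, is a stereocentre, and is joined to N5. N5 and N7 are double-bonded to each other and complete the ring. The fluorine stands on an alkene carbon next to C2, and the phenyl group stands directly on C6, a carbon that loses its bond to nitrogen.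

Two bonds break, C6-N5 and C2-N7, and these are the two carbon-nitrogen single bonds of the ring. The ring opens and the two nitrogens leave as `[N:5]#[N:7]`: N5-N7, a double bond in the reactant, rises to a triple bond. In the carbon chain, C3-C6 rises to a double bond, C4-C2 rises to a double bond, and C3-C4 drops to a single bond. The organic product is the open-chain diene `[CH2:2]=[C:4](F)/[CH:3]=[CH:6]\c1ccccc1`, with C2 a terminal methylene on the fluorine-bearing C4, and with the phenyl group and C4 on the same side of the C3-C6 double bond as drawn.

Electronic energies in the gas phase, barriers from the reactant at its lowest located minimum; both levels on geometries from B3LYP-D3(BJ)/def2-SVP. +3.9 kcal/mol: by so much this step's barrier moves from B3LYP-D3(BJ)/def2-SVP, 9.1 kcal/mol, to ωB97M-V/def2-TZVP, 13.0 kcal/mol. The 326 steps of its class computed alike show +3.3 kcal/mol in the median for that change, eight of ten between +2.5 kcal/mol and +4.4 kcal/mol: this step lies inside that span. A next step of this class computed alike: its barrier at B3LYP-D3(BJ)/def2-SVP plus the class's median, give or take 1.1 kcal/mol, is what to expect at ωB97M-V/def2-TZVP: it held in eight of ten or more of these steps. For this step too the sum came within the allowance: 12.4 kcal/mol, 0.6 kcal/mol from its barrier at ωB97M-V/def2-TZVP.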